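`CC[C@:8]1(c2ccc(Br)cc2)[CH2:9][C:3](=O)[O:4]1`

The bonds to break and to make up to double are C9-C8, O4-C3, C9-C3 and C8-O4, all four in the ring of `CC[C@:8]1(c2ccc(Br)cc2)[CH2:9][C:3](=O)[O:4]1>>CC[C:8](c1ccc(Br)cc1)=[O:4].O=[C:3]=[CH2:9]`. As drawn, from left to right, this step is a [2+2] cycloreversion of a beta-lactone to a ketene and a carbonyl compound.

The reactant is a single molecule with a ring of four atoms, running C8, C9, C3, O4 and back to C8. C3 is the carbonyl carbon of the lactone: it is bonded to C9 and O4, and it carries the unlabelled carbonyl oxygen, with no hydrogen. C9 is a methylene carbon between C8 and C3, with two hydrogens. O4 is the ring oxygen, singly bonded to C3 and to C8. C8 carries no hydrogen: its four neighbours are O4, C9, an ethyl group and a para-bromophenyl group, and it is the one stereocentre drawn. The bromine stands on the benzene ring, para to C8.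

Two bonds break, and they are opposite edges of the ring, sharing no atom. C9-C8 breaks, which parts the methylene carbon from the substituted carbon. O4-C3 breaks, which parts the ring oxygen from the carbonyl carbon. The two remaining edges stay bonded. C9-C3 rises to a double bond, and C3 then bears two double bonds, one to C9 and one to its own oxygen, in the ketene, where C9 keeps its two hydrogens. C8-O4 rises to a double bond, and C8 then bears O4, the ethyl group and the para-bromophenyl group in the carbonyl compound, with the stereocentre gone. Neither the ethyl group nor the para-bromophenyl group has a bond among the changes.

B3LYP-D3(BJ)/def2-SVP, gas phase, for energies, geometries and harmonic frequencies alike; in this class one molecule passes through the saddle point, and both barriers count from the reactant at its lowest located minimum. Zero-point energy is what a molecule's vibrations keep at absolute zero; a barrier takes in its change from starting point to saddle point. In electronic energy 47.9 kcal/mol, with zero-point energy 45.2 kcal/mol: this reaction's correction comes to -2.7 kcal/mol. In the 166 reactions counted for this class the median correction is -3.0 kcal/mol, four in five from -3.5 kcal/mol to -2.6 kcal/mol. Taking 3.0 kcal/mol off the electronic barrier of each of these reactions gave the one with zero-point energy to within 0.5 kcal/mol in at least four cases in five: the margin to keep. Here: 44.9 kcal/mol with the median correction, 45.2 kcal/mol by the calculation: 0.3 kcal/mol apart, inside the margin. This step's electronic barrier is better taken from ωB97M-V/def2-TZVP, which on the same geometries gives 54.9 kcal/mol.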